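`O=C(C(F)(F)F)[C:3]1=[CH:4][C@H:8]2CC[C@@H:6]1[C:9]2=[O:1]`

Looking at the drawn structures, the forecaster thought of a retro-cheletropic extrusion. The one-carbon bridge C9 would detach from both bridgeheads at once and leave as carbon monoxide. The remaining six-membered ring should then relax into a conjugated diene.

What do the drawings themselves show? The reactant `[O:1]=[C:9]1[C@H:6]2CC[C@@H:8]1[CH:4]=[C:3]2C(=O)C(F)(F)F` is a bridged bicyclic ketone. Its bridgeheads C6 and C8 are joined in three ways: through the carbonyl carbon C9, through two methylene groups, and through C3 and C4, which carry the double bond. The trifluoroacetyl group stands on C3. C3 is bonded to C6, and C4 is bonded to C8. The product side holds carbon monoxide `[C-:9]#[O+:1]` and the diene `O=C([C:3]1=[CH:6]CC[CH:8]=[CH:4]1)C(F)(F)F`, a six-membered ring with the trifluoroacetyl group still on C3. C8-C9 and C6-C9 break. C8-C4 and C3-C6 rise to double bonds, C9-O1 rises to a triple bond, and C4-C3 drops to a single bond.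

What barrier might the structures alone suggest? The forecaster reasoned that conjugation between the new diene and the trifluoroacetyl carbonyl should stabilise the product side. It expected the release of a very stable diatomic to pull the same way. Both effects would lower the barrier of the extrusion. The forecaster reasoned that the new ring would offer no further gain of that kind, and that the barrier should stay above thermal triviality.

How might the two bonds share the work? The forecaster expected them to break out of step. It reasoned, mistakenly, that loosening at C6 would let developing electron density spread through C3 into the carbonyl; C3 is the middle carbon of the resulting allyl fragment, so that density would spread to C4 instead. The forecaster judged that loosening at C8 would feed an allyl fragment ending at C3, and it thought that site less favourable, probably wrongly, since this is the fragment whose density can spread into the trifluoroacetyl carbonyl. On the forecaster's reasoning, C6-C9 should therefore stretch appreciably more than C8-C9. The transition state should lie roughly midway along the reaction. The forecaster guessed a value for the barrier and for each of the two lengths.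

How high is the barrier? What follows is electronic energy at ωB97M-V/def2-TZVP on geometries from B3LYP-D3(BJ)/def2-SVP in the gas phase wherever nothing else is named, with each barrier counted from the reactant at its lowest located minimum. The calculation gives a 36.0 kcal/mol barrier in electronic energy above the reactant at its lowest located minimum at ωB97M-V/def2-TZVP//B3LYP-D3(BJ)/def2-SVP in the gas phase. The blind forecast of 30.0 kcal/mol for the barrier in electronic energy above the reactant at its lowest located minimum at ωB97M-V/def2-TZVP//B3LYP-D3(BJ)/def2-SVP in the gas phase lies 6.0 kcal/mol under the calculated value.

What separates the two sides of the step? The computed figure is a 6.8 kcal/mol reaction energy in electronic energy between the separate, relaxed molecules of the two sides at ωB97M-V/def2-TZVP//B3LYP-D3(BJ)/def2-SVP in the gas phase.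

What happens on the C8 side of the bridge? The path starts from a C8-C9 distance of 1.56 Å at the reactant end of the path and arrives at a C8-C9 distance of 2.51 Å at the transition state. The forecast of 1.85 Å for C8-C9 is 0.66 Å shorter than the calculated value.

The C6 side comes next. Here the optimised structures have a C6-C9 distance of 1.55 Å at the reactant end of the path and then a C6-C9 distance of 1.86 Å at the transition state. The forecast of 2.15 Å for C6-C9 is 0.29 Å longer than the calculated value.

Where on the path does the saddle point stand? Bond orders can settle this question. By bond order is meant the Wiberg bond order in the IAO basis, by charge the IAO charge, at B3LYP-D3(BJ)/def2-SVP. The bond order of C8-C9 at the transition state, 0.21, is smaller than that of C6-C9, 0.55. In the ring that stays, the saddle point has a bond order of 1.58 for C8-C4 at the transition state, a bond order of 1.24 for C3-C6 and a bond order of 1.26 for C4-C3. The leaving carbonyl has a bond order of 2.27 for C9-O1. The path has a single stage, and at the transition state, C8-C9 is further along than C6-C9. The computed path has a synchronicity of 0.68 at the transition state. C8-C9 has covered 77% of the way to its product bond order at the transition state, and C6-C9 has covered 40% of the way to its product bond order. The two breaking bonds have made 59% of their change in bond order on average. The blind forecast that the transition state would be central holds: the transition state is central.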